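The exam question: in the cycloaddition `O=c1o[cH:2][cH:5][cH:8][cH:3]1.COB(OC)/[CH:6]=[CH:7]/C>>COB(OC)[C@@H:6]1[C@H:3]2C(=O)O[C@H:2]([CH:5]=[CH:8]2)[C@H:7]1C`, and in its counterpart `O=c1o[cH:2][cH:5][cH:8][cH:3]1.C/[CH:6]=[CH:7]/C>>C[C@@H:6]1[C@H:3]2C(=O)O[C@H:2]([CH:5]=[CH:8]2)[C@H:7]1C`, what does the group on C6 do to the barrier and to the transition state?

Two bonds have to form, C3-C6 and C2-C7, and no bond breaks outright. In the same step C6-C7 drops to a single bond, C3-C8 and C5-C2 drop to single bonds, and C8-C5 rises to a double bond. The ring `O=c1[cH:3][cH:8][cH:5][cH:2]o1` is the same in both reactions, as is the methyl group on C7. The one change lies in the alkene: `C/[CH:7]=[CH:6]/B(OC)OC` carries a dimethoxyboryl group on C6, and `C/[CH:6]=[CH:7]/C` carries a methyl group there. The varied group sits directly on an atom that gains a bond, C6, which joins C3.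

Three things are open. How high is the barrier in each member? Does the change reach only the bond at C6, or also C2-C7 at the other end of the alkene? Where does each step end?

The level is ωB97M-V/def2-TZVP//B3LYP-D3(BJ)/def2-SVP in the gas phase and the energies are given in electronic energy, unless something else is named; a barrier is counted from the separated molecules. In the calculation, from the methyl member to the dimethoxyboryl member the barrier in electronic energy above the separated molecules at ωB97M-V/def2-TZVP//B3LYP-D3(BJ)/def2-SVP in the gas phase goes down by 4.7 kcal/mol, from 21.8 kcal/mol to 17.1 kcal/mol.

Now to the transition states, one bond at a time. The bond to look at next is C3-C6, at the carbon that carries the varied group. In the optimised structures, C3-C6 at the transition state of the methyl member, 2.29 Å, is shorter than that bond at the transition state of the dimethoxyboryl member, 2.35 Å. The other bond to look at is C2-C7, at the carbon that carries the methyl group in both members. The calculation finds that C2-C7 at the transition state of the dimethoxyboryl member, 2.05 Å, is shorter than that bond at the transition state of the methyl member, 2.14 Å. Within each member, C3-C6 at the transition state of the methyl member, 2.29 Å, is longer than C2-C7, 2.14 Å, and C3-C6 at the transition state of the dimethoxyboryl member, 2.35 Å, is longer than C2-C7, 2.05 Å.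

For the progress of the bonds, the bond orders are of Wiberg's kind, in the IAO basis, at B3LYP-D3(BJ)/def2-SVP. How far have the two forming bonds come? The mean share of their change in bond order that the two forming bonds have made at the transition state of the methyl member, 39%, and that at the transition state of the dimethoxyboryl member, 41%, are about the same. How evenly do they change? The synchronicity at the transition state of the dimethoxyboryl member, 0.82, is smaller than that at the transition state of the methyl member, 0.91. Where on the path does each transition state stand? The transition state of the methyl member is early, and the transition state of the dimethoxyboryl member is central.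

The two paths end at the adducts `C[C@H]1[C@H](C)[C@H]2C=C[C@@H]1C(=O)O2` and `COB(OC)[C@H]1[C@H](C)[C@H]2C=C[C@@H]1C(=O)O2`. At that end of the path, the reaction energy in electronic energy between the separate, relaxed molecules of the two sides at ωB97M-V/def2-TZVP//B3LYP-D3(BJ)/def2-SVP in the gas phase for the dimethoxyboryl member, -27.6 kcal/mol, is higher than that for the methyl member, -30.3 kcal/mol. The barriers have a second pair of values too: the barrier in electronic energy above the separated molecules at B3LYP-D3(BJ)/def2-SVP in the gas phase for the methyl member, 17.9 kcal/mol, is higher than that for the dimethoxyboryl member, 12.7 kcal/mol.

Does the C2-C7 distance at the transition state go along with the barrier in this pair?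

In this pair the lower barrier in electronic energy above the separated molecules at ωB97M-V/def2-TZVP//B3LYP-D3(BJ)/def2-SVP in the gas phase goes with the shorter C2-C7 distance at the transition state.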